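For the step `CC(C)[C@:2]1(C(F)(F)F)[CH2:6][C:4](=O)[O:5]1>>CC(C)[C:2](C(F)(F)F)=[CH2:6].O=[C:4]=[O:5]`, which bonds change, what stands at the reacting atoms, and what barrier does the calculation give? The step drawn here, read from left to right, is a loss of carbon dioxide from a beta-lactone ([2+2] cycloreversion to an alkene).

Two bonds have to break, C6-C4 and C2-O5, and no bond forms between atoms that were apart. C6-C2 rises to a double bond, and O5-C4 rises to a double bond. The reactant is `CC(C)[C@:2]1(C(F)(F)F)[CH2:6][C:4](=O)[O:5]1`, and it holds a ring of four atoms. The ring runs C2, C6, C4, O5 and closes back on C2, so each of its four bonds is one of the bonds that change. C2 is a quaternary ring carbon: it is bonded to O5 and C6 in the ring and, outside the ring, to an isopropyl group and a trifluoromethyl group. It is the one stereocentre of the molecule as drawn. C6 is a methylene carbon, with two hydrogens beside its two ring neighbours. C4 is the carbonyl carbon of the lactone: it bears one oxygen outside the ring by a double bond, and its other two bonds go to C6 and O5. O5 is the ring oxygen, bonded to C2 and C4 alone. The isopropyl and trifluoromethyl groups take no part in the bonds that change, and both remain on C2. The alkene `[CH2:6]=[C:2](C(C)C)C(F)(F)F` has the new double bond C6-C2: C2 is a stereocentre no longer, and C6 is a terminal methylene. Carbon dioxide `O=[C:4]=[O:5]` has the new double bond O5-C4, and C4 bears two oxygens.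

Gas phase, electronic energies, barriers from the reactant at its lowest located minimum; the geometries come from B3LYP-D3(BJ)/def2-SVP. From B3LYP/def2-SVP to B3LYP-D3(BJ)/def2-SVP this step's barrier goes from 39.7 kcal/mol to 39.1 kcal/mol: by -0.6 kcal/mol. Of its class 167 steps are computed alike: for them that move has a median of -0.8 kcal/mol, and eight of ten lie between -1.3 kcal/mol and -0.5 kcal/mol: this step lies inside that span. In eight of ten or more of these steps the class's median, added to the barrier at B3LYP/def2-SVP, gave the barrier at B3LYP-D3(BJ)/def2-SVP to within 0.5 kcal/mol: on a next step of the class computed alike allow for that much. For this step the sum is 38.9 kcal/mol and the barrier at B3LYP-D3(BJ)/def2-SVP 39.1 kcal/mol: 0.2 kcal/mol apart, within the allowance; taken as it is, the barrier at B3LYP/def2-SVP misses that at B3LYP-D3(BJ)/def2-SVP by 0.6 kcal/mol; this step is itself among the 167 steps counted.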